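A: Start with the groups on `CC(=O)O[C@H:8]1[CH2:3][C:9](c2ccccc2)=[N:1]1`. C8 carries an acetoxy group and a hydrogen, C9 carries a phenyl group, and C3 is a methylene.

B: And the ring?

A: It has four atoms, N1, C8, C3 and C9 in that order, with a double bond between C9 and N1.

B: So C8 is bonded to two heteroatoms, the acetoxy oxygen and N1, while C3 has a carbon neighbour on each side. What does the ring open to?

A: The product is `CC(=O)O/[CH:8]=[N:1]\[C:9](c1ccccc1)=[CH2:3]`. Read along the chain: the acetoxy group on C8, a double bond from C8 to N1, a single bond from N1 to C9, the phenyl group on C9, and a double bond from C9 to the methylene end C3.

B: Which bond is lost?

A: C3-C8 breaks. The four atoms stay linked in a chain, and no new bond forms between atoms that were apart.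

B: And the other three bonds in the ring?

A: C3-C9 rises to a double bond, N1-C8 rises to a double bond, and C9-N1 drops to a single bond.

B: So the double bond at N1 changes partner, from C9 to C8, and C3 ends as a methylene end. What happens to the stereocentre?

A: C8 is the stereocentre of the ring as drawn, and the product has none.

B: The acetoxy group stays on C8 and the phenyl group stays on C9, so every bond that changes lies among N1, C3, C8 and C9. How high is the barrier to breaking the ring open?

A: Each number in a solvent rests on single points at the gas-phase geometries, in electronic energy at B3LYP-D3(BJ)/def2-SVP, and is set against the gas phase; the barrier is counted from the minimum at the reactant end of the path; up to 0.5 kcal/mol counts as about the same.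

B: The ring opening carries a barrier of 39.9 kcal/mol in the gas phase.

A: In acetonitrile the conductor-like model raises the barrier by 0.9 kcal/mol and SMD raises it by 1.8 kcal/mol.

B: In toluene the conductor-like model raises the barrier by 0.5 kcal/mol and SMD raises it by 1.3 kcal/mol: the first counts as about the same as in the gas phase.

A: Between the two solvents in the conductor-like model the barrier differs by 0.4 kcal/mol, which counts as about the same.

B: The charges are IAO charges.

A: The labelled atoms are the ring nitrogen N1, the methylene carbon C3, the carbon C8 that bears the acetoxy group and the carbon C9 that bears the phenyl group; C3-C8 breaks, C3-C9 and N1-C8 rise to double bonds, and C9-N1 drops to a single bond. At the transition state the labelled atoms bear 0.11 e more charge, signs aside, than at the reactant end of the path. In every 100 steps computed alike whose labelled atoms bear over 0.10 e more charge, signs aside, at the transition state, acetonitrile in the conductor-like model lowers the barrier in 64, raises it in 15 and leaves it about the same in 21: this step belongs to the 15 with the higher barrier; in SMD acetonitrile raises this step's barrier.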